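A: Begin with what the forecaster could see. It had the two structures, the list of bonds that change, the method and the question. It had no number from the calculation.

B: And the structures themselves?

A: The reactant is `C=C[C:2](O)([C-:7]=[NH2+:8])[C:1](=O)O`. C2 carries a hydroxyl group, a vinyl group, the carboxyl carbon C1 and the carbon C7. C7 is drawn with a negative formal charge and a double bond to N8, which is drawn positive. The product is `C=C/[C:2](O)=[C:7](/[C:1](=O)O)[NH2:8]`, with no formal charges.

B: So the carboxyl group moves over by one atom.

A: Yes. C1-C2 breaks and C1-C7 forms. C2-C7 rises to a double bond, and C7-N8 drops to a single bond. C1, C2 and C7 make a ring of three atoms at the saddle point.

B: What did the forecaster make of the energy?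

A: The forecaster reasoned that the formal charges vanish, so the step should be strongly downhill. It thought the negative carbon near C1 would attack the carboxyl carbon readily while the old bond loosens. It expected the hydroxyl group and the positive nitrogen to help the new double bond along. A low barrier was therefore expected.

B: And the geometry?

A: The forecaster argued that a strongly downhill step should have an early transition state. The old bond was expected to be only moderately stretched, and the new bond was expected to be still long. In the forecaster's view, C1 would bridge unsymmetrically, nearer to its origin.

B: Then the geometry of the calculation. Where does C1 stand between its two partners?

A: The starting point is a C1-C2 distance of 1.54 Å at the reactant end of the path. At the saddle point, C1-C7 at the transition state, 1.87 Å, and C1-C2, 1.86 Å, are about the same. The path ends with a C1-C7 distance of 1.52 Å at the product end of the path.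

B: How far have the two bonds changed there?

A: A convention is needed: by bond order is meant the Wiberg bond order in the IAO basis, by charge the IAO charge, at B3LYP-D3(BJ)/def2-SVP. The calculation gives a C1-C7 bond order of 0.44 at the transition state and a C1-C2 bond order of 0.47. As a mean, on average the two forming and breaking bonds stand at 46% of their change in bond order. As for the sequence, along the path C1-C2 and C1-C7 change together, with a synchronicity of 0.93 at the transition state.

B: Does charge pile up on the migrating carbon?

A: The calculation gives C1 with a charge of 0.50 e at the reactant end of the path and then C1 with a charge of 0.50 e at the transition state.

B: Now the energies. On what footing?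

A: The convention is this: unless something else is named, an energy here is an electronic energy at ωB97M-V/def2-TZVP on geometries from B3LYP-D3(BJ)/def2-SVP in the gas phase, and a barrier is counted from the minimum at the reactant end of the path. For the whole step the calculation gives a reaction energy of -34.9 kcal/mol in electronic energy between the minima at the two ends of the path at ωB97M-V/def2-TZVP//B3LYP-D3(BJ)/def2-SVP in the gas phase.

B: How high is the saddle point?

A: Across the three methods, the same saddle point gives a barrier in electronic energy above the minimum at the reactant end of the path in the gas phase of 23.7 kcal/mol at B3LYP-D3(BJ)/def2-SVP, 25.3 kcal/mol at M06-2X/def2-TZVP and 27.2 kcal/mol at ωB97M-V/def2-TZVP.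

B: Then the verdicts, item by item. The barrier?

A: On the barrier: the blind forecast of 12.0 kcal/mol for the barrier in electronic energy above the minimum at the reactant end of the path at ωB97M-V/def2-TZVP//B3LYP-D3(BJ)/def2-SVP in the gas phase came out 15.2 kcal/mol too low.

B: The place of the transition state on the path?

A: On its position: the blind forecast that the transition state would be early does not hold: the transition state is central.

B: The forming bond?

A: On C1-C7: the blind forecast of 2.15 Å for C1-C7 at the transition state came out 0.28 Å too long.

B: And the breaking bond?

A: On C1-C2: the forecast of 1.85 Å for C1-C2 came out 0.01 Å too short, which counts as a hit.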